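`CC(C)(C)[C:5]#[N+:3][CH2-:2].Cl[C:7]#[CH:9]>>CC(C)(C)[C:5]1=[N:3][CH2:2][CH:9]=[C:7]1Cl` is the tert-butyl member and `CC[C:5]#[N+:3][CH2-:2].Cl[C:7]#[CH:9]>>CC[C:5]1=[N:3][CH2:2][CH:9]=[C:7]1Cl` is the ethyl member. Each of the two reactions drawn here, read from left to right, is a 1,3-dipolar cycloaddition of a nitrile ylide to an alkyne.

What stays the same in both reactions is the alkyne and the frame of the nitrile ylide. The alkyne is chloroacetylene, with chlorine on C7 and hydrogen on C9, the two carbons joined by a triple bond. The nitrile ylide is a chain of three atoms: a methylene carbon, C2, with a formal negative charge, is bonded to N3, which has a formal positive charge, and N3 is triply bonded to C5. In both members two bonds form, C5-C7 and C2-C9, and the drawing shows no bond breaking. C7-C9 is drawn as a triple bond on the left and a double bond on the right, and the ylide's carbon-nitrogen triple bond is drawn as a double bond in the product. The one group that differs stands on C5, an atom that gains a bond in the reaction: the tert-butyl member carries there a carbon bearing three methyl groups, the ethyl member a methylene carbon bearing one methyl group. The product of each member is a five-membered ring with one nitrogen atom. In it the varied group stands on C5, which is bonded to N3 and to C7; C7 bears the chlorine, C9 carries hydrogen, and C2 is a methylene carbon.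

Two barriers that lie 1.0 kcal/mol or less apart count as too close to call; all barriers here come from one level, B3LYP-D3(BJ)/def2-SVP, in the gas phase; for either member a barrier is the height above the separated molecules; the geometries come from B3LYP-D3(BJ)/def2-SVP for both kinds of energy, the harmonic frequencies from the same level; the free energies are for 298.15 K, each molecule taken as an ideal gas at 1 atm; at the saddle point the two molecules move as one: of two molecules' translation and rotation only one molecule's is left, and the free energy counts that loss where the electronic energy does not. In electronic energy, the tert-butyl member has a barrier of 2.8 kcal/mol and the ethyl member one of 3.9 kcal/mol, a gap of 1.1 kcal/mol with the tert-butyl member as the lower. In free energy one finds a barrier of 14.7 kcal/mol for the tert-butyl member and of 14.0 kcal/mol for the ethyl member; with 0.7 kcal/mol between the two, the barriers are too close to call. From electronic energy to free energy the tert-butyl member's barrier moves by +11.9 kcal/mol and the ethyl member's by +10.1 kcal/mol; the ethyl member's barrier less the tert-butyl member's makes a gap of +1.1 kcal/mol before the change and of -0.7 kcal/mol after, a move of 1.8 kcal/mol. Over 242 counted pairs, made of 245 reactions of this class, a gap moves by 0.5 kcal/mol in the median where a barrier moves by 12.3 kcal/mol (sizes alone), and by 1.0 kcal/mol or less in eight pairs of ten; of the 167 pairs with a called gap in electronic energy the order is the same in free energy for 147, the other way round for 1 and too close to call for 19; the class's count takes in this pair too. As for a further pair of this class, the gap in free energy is usually found within 1.0 kcal/mol of the gap in electronic energy; the barriers themselves move at least twice as far: 12.3 kcal/mol in the median against 0.5 kcal/mol; the 1.0 kcal/mol comes from the spread of the gaps' moves and says nothing of the error of the harmonic treatment. This pair's gap moves by 1.8 kcal/mol, beyond the allowance of 1.0 kcal/mol; the tert-butyl member has the lower barrier in electronic energy; in free energy the two are too close to call.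

How often such an estimate holds was counted on some computed cases of the class; for further cases it may hold less often.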